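`NC(=O)[c:6]1o[n:2][c:3](N)[cH:8]1`

Question: what does replacing the hydrogen on C6 of an aminoisoxazole by a carbamoyl group do to the closure of the C6-N2 bond?

Start with the structures as drawn. The carbamoyl member is `NC(=O)[c:6]1o[n:2][c:3](N)[cH:8]1`, the hydrogen member is `N[c:3]1[n:2]o[cH:6][cH:8]1`. Each is a five-membered ring in which an oxygen atom links N2 and C6, C3 carries an amino group, and C8 carries a hydrogen and stands between C3 and C6. The step is `NC(=O)[c:6]1o[n:2][c:3](N)[cH:8]1>>NC(=O)[C:6]12O[N:2]1[C:3](N)=[CH:8]2` for the carbamoyl member and `N[c:3]1[n:2]o[cH:6][cH:8]1>>N[C:3]1=[CH:8][CH:6]2O[N:2]12` for the hydrogen member. In both, C6-N2 forms across the ring. The ring oxygen then bridges two atoms that are bonded to each other, and the product is bicyclic. In the drawn products a double bond stands between C3 and C8, while C6 has single bonds only. The varied group sits directly on C6, an atom that takes up a new bond. The amino group on C3 is the same in both members and is attached next to N2, the other end of the new bond.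

Three questions are open. How high is the barrier in each member? How long is C6-N2 at each transition state, and how far has it come? Where does the step end in energy?

On convention, barriers are counted from the minimum at the reactant end of the path; unless something else is named they are given in electronic energy, in the gas phase, at ωB97M-V/def2-TZVP//B3LYP-D3(BJ)/def2-SVP. For the barriers, the calculation finds that going from the hydrogen member to the carbamoyl member lowers the barrier in electronic energy above the minimum at the reactant end of the path at ωB97M-V/def2-TZVP//B3LYP-D3(BJ)/def2-SVP in the gas phase by 1.9 kcal/mol, from 90.8 kcal/mol to 88.9 kcal/mol.

Now to the transition states, beginning with the bond that ends at the substituted atom. For what follows, the bond orders are of Wiberg's kind, in the IAO basis, at B3LYP-D3(BJ)/def2-SVP. In the optimised saddle points, the two members are about the same in the C6-N2 distance and the share of its change in bond order that C6-N2 has made, all at the transition state. As to the place on the path, the transition state is early in both members.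

At the product end, the reaction energy in electronic energy between the minima at the two ends of the path at ωB97M-V/def2-TZVP//B3LYP-D3(BJ)/def2-SVP in the gas phase for the carbamoyl member, 65.9 kcal/mol, is lower than that for the hydrogen member, 67.0 kcal/mol.

The geometry's own level remains. There the hydrogen member has a 93.7 kcal/mol barrier in electronic energy above the minimum at the reactant end of the path at B3LYP-D3(BJ)/def2-SVP in the gas phase for the hydrogen member. The carbamoyl member has a 91.4 kcal/mol barrier in electronic energy above the minimum at the reactant end of the path at B3LYP-D3(BJ)/def2-SVP in the gas phase for the carbamoyl member.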